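`CO[C:2]([O:6][CH2:3][C:5](C(C)(C)C)=[CH2:4])=[S:9]`

S9-C4 has to be made and O6-C3 has to be broken in `CO[C:2]([O:6][CH2:3][C:5](C(C)(C)C)=[CH2:4])=[S:9]>>CO[C:2](=[O:6])[S:9][CH2:4][C:5](C(C)(C)C)=[CH2:3]`. The step drawn here, read from left to right, is a [3,3] rearrangement of an O-allylic thiono compound to the S-allylic thiolo compound, drawn as one step. The reactant is built around C2, a carbon that carries a methoxy group, a double bond to S9 and a single bond to O6. O6 links C2 to the methylene carbon C3, and C3 is joined to C5. C5 is an alkene carbon with a tert-butyl group, and its double bond runs to the terminal methylene carbon C4. The product is built around C2 as well, here a carbonyl carbon with O6 as its carbonyl oxygen, flanked by the methoxy group and S9. S9 links C2 to the methylene carbon C4, and C4 is joined to C5, the carbon with the tert-butyl group. The alkene end of this molecule is the methylene carbon C3. C2-O6 rises to a double bond, and S9-C2 drops to a single bond. C3-C5 rises to a double bond, and C5-C4 drops to a single bond. The tert-butyl group stands on the central carbon of the allylic unit, and neither methylene end of that unit bears a substituent. The geometries come from B3LYP-D3(BJ)/def2-SVP and stay the same at both levels; a reaction energy is the difference between the reactant and the product, each at its lowest located minimum; electronic energies in the gas phase are used throughout. This step's reaction energy reads -14.1 kcal/mol at M06-2X/def2-TZVP and -15.3 kcal/mol at ωB97M-V/def2-TZVP; the shift is -1.2 kcal/mol. For this class (344 counted steps), shifts run from -1.8 kcal/mol to -1.1 kcal/mol in eight cases of ten, with a median of -1.4 kcal/mol; this step, one of those counted, lies inside that span. With a further step of this class in hand, the class's rule gives that step's reaction energy at ωB97M-V/def2-TZVP as the one at M06-2X/def2-TZVP less 1.4 kcal/mol, allowing 0.4 kcal/mol, as far as that span reaches from the median; the margin is on the shift between the two levels alone, not on how accurate either level is. This step by the rule: -14.1 kcal/mol less 1.4 kcal/mol comes to -15.5 kcal/mol; the value computed at ωB97M-V/def2-TZVP is -15.3 kcal/mol; the difference, 0.2 kcal/mol, is inside the margin.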